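What happens to the bonds when cyclopropylamine meets methanimine, and how high is the barrier of this step?

Take the step as drawn, `[NH:6]=[CH2:7].C1[CH2:1][CH:4]1[NH2:2]>>[H]/[N:2]=[CH:4]/C[CH2:1][CH2:7][NH2:6]`: the amino group with N2 sits on C4 of a three-membered carbon ring, and the methylene end C7 of methanimine is double-bonded to N6. A class means here the same pattern of bonds that form, break or change their order, between the same elements; its members are steps of two public data sets, computed anew.

Look at the two molecules in turn. In methanimine, N6 carries one hydrogen and C7 carries two. Cyclopropylamine has three ring carbons: C4 bears the amino group and one hydrogen, C1 is a ring methylene bonded to C4, and the third ring carbon, a methylene without a label, is bonded to both of them. N2 carries two hydrogens, and one of these is H2.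

Now the changes. Two bonds form: C7-C1 forms between the methylene end of methanimine and the ring methylene, and N6-H2 forms at the imine nitrogen. Two bonds break: C1-C4 breaks, which opens the three-membered ring, and N2-H2 breaks at the amino group. So H2 passes from N2 to N6 in the same step. C4-N2 rises to a double bond, and C7-N6 drops to a single bond. At the saddle point the reacting atoms N6, C7, C1, C4, N2 and H2 form a ring of six atoms.

The product is the open chain `[H]/[N:2]=[CH:4]/C[CH2:1][CH2:7][NH2:6]`, with a new amino group at the C7 end and a new imine at the C4 end, where N2 keeps one hydrogen.

Barriers from the separated molecules, in electronic energy, in the gas phase, on geometries optimised at B3LYP-D3(BJ)/def2-SVP. This step's barrier is 40.0 kcal/mol at B3LYP/def2-SVP and 34.1 kcal/mol at B3LYP-D3(BJ)/def2-SVP: it moves by -5.9 kcal/mol. Of its class 88 steps are computed alike: for them that move has a median of -7.2 kcal/mol, and eight of ten lie between -8.4 kcal/mol and -5.7 kcal/mol: this step lies inside that span. A next step of this class computed alike: its barrier at B3LYP/def2-SVP plus the class's median, give or take 1.5 kcal/mol, is what to expect at B3LYP-D3(BJ)/def2-SVP: it held in eight of ten or more of these steps. On this step itself 40.0 kcal/mol with the median added gives 32.8 kcal/mol, 1.3 kcal/mol from the 34.1 kcal/mol at B3LYP-D3(BJ)/def2-SVP: within that allowance; taken as it is, the barrier at B3LYP/def2-SVP misses that at B3LYP-D3(BJ)/def2-SVP by 5.9 kcal/mol; this step is itself among the 88 steps counted.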